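What barrier does this ring closure have, how long is the forming bond at its transition state, and where on the path does that transition state lie?

The forecaster could see the structures, the bonds that change, the level, the medium and the question; it could see no number of the calculation. The step is `COC(=O)Oc1cc(C)[n:5][c:4]([N:3]=[N+:8]=[N-:9])c1>>COC(=O)Oc1cc(C)[n:5]2[c:4](c1)[n:3][n:8][n:9]2`. The step drawn here, read from left to right, is an azide-tetrazole ring closure.

In the reactant an azide chain of N3, N8 and N9 stands on C4, and C4 is bonded to the ring nitrogen N5. N8 carries the formal positive charge and the terminal N9 the formal negative one. A methyl group sits on the ring carbon next to N5, and a methyl carbonate group sits on the ring carbon opposite N5. N5-N9 forms, and no bond is drawn as broken. The product has a five-membered ring fused to the six-membered ring. N5 and C4 are the two atoms shared by the rings, and N3, N8 and N9 are now ring atoms as well.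

The forecaster pictured the azide folding onto N5. It reasoned that the lone pair of N5 would attack N9. It thought the barrier would depend on how nucleophilic N5 would be and how electrophilic N9 would be. The forecaster expected the carbonate group to weaken the lone pair of N5 and to raise the barrier somewhat. The methyl group should donate electrons and counteract that slightly. The forecaster judged that the two effects would nearly cancel. It reasoned that the closure would also have to pay for bending the azide. The forecaster inferred its value for the barrier from these points. The forecaster expected N5-N9 at the transition state to be roughly midway between its distance in the reactant and its length in the product, with the azide already bent. The forecaster reasoned that a modestly exergonic closure with such a midway bond should have a central transition state.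

Now the calculation. Along the calculated route, the path has a single stage. The optimised structures have N5-N9 measuring 1.36 Å at the product end of the path. The saddle point carries a single imaginary frequency of 263i cm-1 and N5-N9 measuring 2.00 Å at the transition state. On this distance, the forecast of 1.95 Å for N5-N9 proved 0.05 Å too short, which counts as a hit.

Next comes the electronic picture of that structure. The bond orders are of Wiberg's kind, in the IAO basis and the charges are IAO charges, at B3LYP-D3(BJ)/def2-SVP. With those measures, the saddle point has N5-N9 with a bond order of 0.43 at the transition state, C4-N3 with a bond order of 1.17 and N8-N9 with a bond order of 2.09. N5-N9 has covered 36% of the way to its product bond order. As for where the saddle point lies on the path, the blind forecast that the transition state would be central does not hold: the saddle point is early.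

The energies remain. For these, here the level is ωB97M-V/def2-TZVP//B3LYP-D3(BJ)/def2-SVP in the gas phase, energies are told in free energy (harmonic, 1 M) and a barrier is measured from the minimum at the reactant end of the path, save where something else is named. The closure comes with a reaction energy of -1.7 kcal/mol at ωB97M-V/def2-TZVP//B3LYP-D3(BJ)/def2-SVP in the gas phase, in free energy (harmonic, 1 M), between the minima at the two ends of the path.

How far does a continuum around the molecule move the climb? At B3LYP-D3(BJ)/def2-SVP, in electronic energy, a conductor-like polarizable continuum model of acetonitrile in place of the gas phase lowers the barrier, counted from the reactant at its lowest located minimum, by 1.5 kcal/mol. A second model of that solvent gives its own answer: at B3LYP-D3(BJ)/def2-SVP, in electronic energy, the SMD (solvation model based on density) continuum model of acetonitrile in place of the gas phase lowers the barrier, counted from the reactant at its lowest located minimum, by 2.3 kcal/mol. The other solvent comes next: at B3LYP-D3(BJ)/def2-SVP, in electronic energy, a conductor-like polarizable continuum model of toluene in place of the gas phase moves the barrier, counted from the reactant at its lowest located minimum, by 0.8 kcal/mol: the two values count as about the same. With its second model, at B3LYP-D3(BJ)/def2-SVP, in electronic energy, the SMD (solvation model based on density) continuum model of toluene in place of the gas phase lowers the barrier, counted from the reactant at its lowest located minimum, by 1.4 kcal/mol.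

Last comes the height of the climb itself: on the geometries optimised at B3LYP-D3(BJ)/def2-SVP, the saddle point's and those of the minima on both sides, the barrier in free energy (harmonic, 1 M) above the minimum at the reactant end of the path in the gas phase comes to 20.6 kcal/mol at B3LYP-D3(BJ)/def2-SVP, 18.7 kcal/mol at B3LYP/6-31G(d), 23.9 kcal/mol at M06-2X/def2-TZVP, 22.0 kcal/mol at ωB97X-D/def2-SVP and 20.4 kcal/mol at ωB97M-V/def2-TZVP. The blind forecast of 21.0 kcal/mol for the barrier in free energy (harmonic, 1 M) above the minimum at the reactant end of the path at ωB97M-V/def2-TZVP//B3LYP-D3(BJ)/def2-SVP in the gas phase proved 0.6 kcal/mol too high, which counts as a hit.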